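The forecaster had the structures on the page, the bonds that change, the level and the medium, and it had no number from the calculation: no energy, no distance, no bond order. What it looked at is this reaction: `Fc1cccc([CH:5]=[O+:9][BH3-:1])c1>>Fc1cccc([CH2:5][O:9][BH2:1])c1`. The step drawn here, read from left to right, is a hydride shift from boron to carbon in the Lewis adduct of a borane and a carbonyl compound.

A chemist reads the drawing like this. The adduct carries a plus charge on O9 and a minus charge on B1, and B1 bears H1 along with two further hydrogens. C5 is the carbonyl carbon, double-bonded to O9 and attached to a benzene ring with fluorine in the meta position. On the way to the product H1 leaves B1 and lands on C5, so the B1-H1 bond breaks, the H1-C5 bond forms, and the C5-O9 bond drops to a single bond. The drawing gives connections and formal charges and stops there.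

From these structures the forecaster reasoned that the positive oxygen would make C5 strongly electrophilic. It expected the ring to spread some of that charge and thereby raise the barrier. The forecaster thought the meta fluorine should pull the other way and cancel part of that damping. It reasoned that the boron-hydrogen bond would be weak and polarized toward hydrogen, so that the hydride should come away readily. The forecaster concluded that these effects would fix the height of the barrier above the adduct.

The forecaster pictured a bent arrangement of the reacting atoms at the transition state. It expected B1-H1 to be stretched only moderately. It expected H1-C5 to stay long, since C5 would not yet have pyramidalized. The forecaster reasoned that a strongly exothermic step should put the transition state somewhat on the reactant side. It argued that the bent ring and the partial pyramidalization of C5 should push it back toward the middle. The forecaster concluded that the transition state would be central.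

Now to the calculation. Unless something else is named, an energy here is an electronic energy at ωB97M-V/def2-TZVP on geometries from B3LYP-D3(BJ)/def2-SVP in the gas phase, and a barrier is counted from the minimum at the reactant end of the path. The first question is how high this step is. With the saddle point and the minima on both sides kept as optimised at B3LYP-D3(BJ)/def2-SVP, the barrier in electronic energy above the minimum at the reactant end of the path in the gas phase comes to 15.7 kcal/mol at B3LYP-D3(BJ)/def2-SVP, 13.7 kcal/mol at M06-2X/def2-TZVP, 13.9 kcal/mol at ωB97X-D/6-311+G(d,p), 15.0 kcal/mol at ωB97X-D/def2-SVP and 13.7 kcal/mol at ωB97M-V/def2-TZVP. The blind forecast of 9.0 kcal/mol for the barrier in electronic energy above the minimum at the reactant end of the path at ωB97M-V/def2-TZVP//B3LYP-D3(BJ)/def2-SVP in the gas phase was 4.7 kcal/mol too low. The other end of the path is next: the step comes with a reaction energy in electronic energy between the minima at the two ends of the path at ωB97M-V/def2-TZVP//B3LYP-D3(BJ)/def2-SVP in the gas phase that comes to -34.9 kcal/mol.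

Then the hydrogen on its way across, beginning with the bond it leaves. The calculation starts from B1-H1 measuring 1.23 Å at the reactant end of the path and reaches B1-H1 measuring 1.25 Å at the transition state. The forecast of 1.38 Å for B1-H1 was 0.13 Å too long. Now the bond that H1 is heading for. The path closes with H1-C5 measuring 1.10 Å at the product end of the path. The optimised geometry shows H1-C5 measuring 2.00 Å at the transition state. The forecast of 1.50 Å for H1-C5 was 0.50 Å too short.

A last question concerns the look of the transition state. By bond order is meant the Wiberg bond order in the IAO basis, by charge the IAO charge, at B3LYP-D3(BJ)/def2-SVP. The two bonds on the move show an H1-C5 bond order of 0.09 at the transition state and a B1-H1 bond order of 0.83. The two bonds of O9 show a C5-O9 bond order of 1.41 and a B1-O9 bond order of 0.60. H1-C5 has covered 9% of the way to its product bond order, and B1-H1 has covered 16% of the way to its product bond order. The two forming and breaking bonds have made 12% of their change in bond order on average, with a synchronicity of 0.76 at the transition state. Along the path the bonds change in one stage. The blind forecast that the transition state would be central does not hold: the transition state is early.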